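A: How much of the new bond exists at the top of the barrier in this step? Here is the reaction as drawn: `CC[C:2](=[O:8])[CH-:1][N+:5]#[C:9]C1CCCC1>>CC[c:2]1[o:8][c:9](C2CCCC2)[n:5][cH:1]1`.

B: Read the structures for me. What is joined to what?

A: O8 is the carbonyl oxygen on C2, and C2 also carries the ethyl group. C2 is joined to C1, which bears the formal negative charge. C1 is joined to N5, which bears the formal positive charge, and N5 is triple-bonded to C9, which carries the cyclopentyl ring. One bond forms, C9-O8, so a five-membered ring closes through C2, O8, C9, N5 and C1. No bond breaks.

A: As drawn, from left to right, this step is a ring closure of a C-acyl nitrile ylide to an oxazole.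

B: What else changes in the drawing?

A: Written with localised bonds, the ring has C2-O8 dropping to a single bond and C1-C2 rising to a double bond, while C9-N5 goes from triple to double.

B: How long is the forming contact at the saddle point?

A: The calculation finds a C9-O8 distance of 2.55 Å at the transition state, and the path ends with a C9-O8 distance of 1.37 Å at the product end of the path.

B: How much bond is that, and what have its neighbours done by then?

A: For this, the charges are IAO charges and the bond orders are of Wiberg's kind, in the IAO basis, at B3LYP-D3(BJ)/def2-SVP. The new contact stands as C9-O8 with a bond order of 0.16 at the transition state, and C9-O8 has made 9% of its change in bond order. Beside it stand C2-O8 with a bond order of 1.59, C9-N5 with a bond order of 2.25 and C1-C2 with a bond order of 1.25.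

B: Where does that place the saddle point on the path?

A: This is an early transition state.

B: What charges do the two ends of the new bond carry?

A: The calculation places a charge of 0.07 e on C9 at the reactant end of the path and a charge of -0.48 e on O8. Next along the path come a charge of 0.17 e on C9 at the transition state and a charge of -0.52 e on O8.

B: How high is the barrier, then?

A: Here the level is ωB97M-V/def2-TZVP//B3LYP-D3(BJ)/def2-SVP in the gas phase, the energies are given in electronic energy and a barrier is counted from the minimum at the reactant end of the path, unless something else is named. The height is a barrier of 0.9 kcal/mol at ωB97M-V/def2-TZVP//B3LYP-D3(BJ)/def2-SVP in the gas phase, in electronic energy, above the minimum at the reactant end of the path.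

B: Does the functional change that picture?

A: On the geometries optimised at B3LYP-D3(BJ)/def2-SVP, the saddle point's and those of the minima on both sides, the barrier in electronic energy above the minimum at the reactant end of the path in the gas phase comes to 2.2 kcal/mol at B3LYP-D3(BJ)/def2-SVP, 2.1 kcal/mol at B3LYP-D3(BJ)/6-31G(d), 2.3 kcal/mol at M06-2X/def2-TZVP, 1.8 kcal/mol at PBE0-D3(BJ)/def2-TZVP and 0.9 kcal/mol at ωB97M-V/def2-TZVP.

B: What does a polar continuum do?

A: Going from the gas phase to the SMD (solvation model based on density) continuum model of acetonitrile at B3LYP-D3(BJ)/def2-SVP, in electronic energy, moves the barrier, counted from the reactant at its lowest located minimum, by 1.0 kcal/mol: the two values count as about the same.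

B: And where does the step end?

A: The step ends with a reaction energy of -45.7 kcal/mol at ωB97M-V/def2-TZVP//B3LYP-D3(BJ)/def2-SVP in the gas phase, in electronic energy, between the minima at the two ends of the path.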